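Student: If a paper quotes one barrier for this cycloaddition, how firmly does that number depend on the level it was obtained at?

Tutor: Let us begin with the two molecules as drawn. In `CCOC(=O)[C:9]#[N+:2][O-:7]` the carbon C9 carries an ethyl ester group and is triply bonded to N2, which bears a formal positive charge; N2 is bonded to O7, which bears the formal negative charge. In `CS[CH:3]=[CH2:8]` the alkene carbon C3 carries a methylthio group, while C8 is an unsubstituted methylene end. The product `CCOC(=O)[C:9]1=[N:2][O:7][CH2:8][C@H:3]1SC` tells us what must happen. The bond C9-C3 forms and the bond O7-C8 forms. C9-N2 drops to a double bond, and C3-C8 drops to a single bond. The ester group and the methylthio group end up on neighbouring ring carbons, and the methylene end is joined to oxygen. At the saddle point the reacting atoms form a ring of five atoms.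

How high is the climb to that saddle point, and how does the answer depend on the level chosen? We need a convention before any energy: barriers are counted from the separated molecules; unless something else is named they are given in electronic energy, in the gas phase, at B3LYP-D3(BJ)/def2-SVP. All structures were optimised at this level, and every other level is a single point on them. For the geometry's own level the calculation finds a barrier in electronic energy above the separated molecules at B3LYP-D3(BJ)/def2-SVP in the gas phase that comes to 7.8 kcal/mol. The product side lies at a -45.9 kcal/mol reaction energy in electronic energy between the separate, relaxed molecules of the two sides at B3LYP-D3(BJ)/def2-SVP in the gas phase.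

Now keep the basis set of the geometry and change only the other part of the name. That yields a barrier in electronic energy above the separated molecules at PBE0-D3(BJ)/def2-SVP//B3LYP-D3(BJ)/def2-SVP in the gas phase that comes to 8.2 kcal/mol. As for the difference, going from B3LYP-D3(BJ)/def2-SVP to PBE0-D3(BJ)/def2-SVP//B3LYP-D3(BJ)/def2-SVP, in electronic energy in the gas phase, moves the barrier, counted from the separated molecules, by 0.4 kcal/mol, which counts as about the same.

Next comes a level with another basis set, for which the computed value is a barrier in electronic energy above the separated molecules at M06-2X/6-311+G(d,p)//B3LYP-D3(BJ)/def2-SVP in the gas phase that comes to 13.1 kcal/mol. Set against the starting level, going from B3LYP-D3(BJ)/def2-SVP to M06-2X/6-311+G(d,p)//B3LYP-D3(BJ)/def2-SVP, in electronic energy in the gas phase, raises the barrier, counted from the separated molecules, by 5.3 kcal/mol.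

With that same basis set and yet another name in front, we get a barrier in electronic energy above the separated molecules at ωB97X-D/6-311+G(d,p)//B3LYP-D3(BJ)/def2-SVP in the gas phase that comes to 13.6 kcal/mol. Here going from B3LYP-D3(BJ)/def2-SVP to ωB97X-D/6-311+G(d,p)//B3LYP-D3(BJ)/def2-SVP, in electronic energy in the gas phase, raises the barrier, counted from the separated molecules, by 5.8 kcal/mol.

What does the remaining level do, with its own basis set? In this case going from B3LYP-D3(BJ)/def2-SVP to ωB97X-D/def2-TZVP//B3LYP-D3(BJ)/def2-SVP, in electronic energy in the gas phase, raises the barrier, counted from the separated molecules, by 8.1 kcal/mol.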